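Which groups sit on or next to the reacting atoms of `[cH:3]1[cH:1][n:11][n:7][cH:8][n:6]1.O=[N+]([O-])/[CH:2]=[CH:4]/C(F)(F)F>>O=[N+]([O-])[C@H:2]1[C@H:1]2[CH:3]=[N:6][C@H:8]([N:7]=[N:11]2)[C@@H:4]1C(F)(F)F`? The step drawn here, read from left to right, is a Diels-Alder reaction of an azine with an alkene.

The left side holds two molecules. The azine is a six-membered ring of three carbons and three nitrogens, each carbon carrying one hydrogen. Its reacting atoms are C1 and C8. C1 stands between C3 and N11, and C8 stands between N6 and N7. The alkene has a nitro group and one hydrogen on C2, and a trifluoromethyl group and one hydrogen on C4. These two groups are drawn trans across C2-C4.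

Which bonds are new on the product side? Two bonds form, C1-C2 and C8-C4. The first joins the carbon with the nitro group to the ring carbon beside N11. The second joins the carbon with the trifluoromethyl group to the ring carbon between the two nitrogens N6 and N7. No bond drawn on the left is lost.

What happens to the remaining bonds of the reacting system? C2-C4 drops to a single bond. C1-N11, C3-C1, N7-C8 and C8-N6 each drop to a single bond. N11-N7 rises to a double bond, and C3-N6 rises to a double bond.

What is the right side, then? It is one bicyclic molecule. C1 and C8 are its bridgeheads, linked by three bridges of two atoms each: C3 and N6, N7 and N11, C2 and C4. The bridge of C2 and C4 carries the two groups of the alkene.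

Electronic energies in the gas phase are used throughout; one set of geometries, optimised at B3LYP-D3(BJ)/def2-SVP, serves both levels; by reaction energy is meant the difference between the separate, relaxed molecules of the two sides. This step's reaction energy reads -8.4 kcal/mol at B3LYP/def2-SVP and -18.1 kcal/mol at B3LYP-D3(BJ)/def2-SVP: the reaction energy shifts by -9.7 kcal/mol. Within the class, over 586 counted steps, shifts run from -12.3 kcal/mol to -8.6 kcal/mol in eight cases of ten, with a median of -10.4 kcal/mol; this step is among those counted and lies inside that span. For a further step in this class, take 10.4 kcal/mol off the value at B3LYP/def2-SVP, and the result estimates that step's reaction energy at B3LYP-D3(BJ)/def2-SVP; 1.9 kcal/mol is the margin (how far that span reaches from its median); the margin is on the shift between the two levels alone, not on how accurate either level is. On this step: -8.4 kcal/mol less 10.4 kcal/mol gives -18.8 kcal/mol, where B3LYP-D3(BJ)/def2-SVP gives -18.1 kcal/mol; the difference, 0.7 kcal/mol, is inside the margin.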